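At the reactant end of the path stand two molecules with no bond drawn between them, and the whole step is written as `FC(F)[C:3]#[N+:8][S-:7].C[C:4](c1cccnc1)=[CH2:2]>>C[C@:4]1(c2cccnc2)[S:7][N:8]=[C:3](C(F)F)[CH2:2]1`. The left-hand molecule, `FC(F)[C:3]#[N+:8][S-:7]`, is a nitrile sulfide. Its reacting chain runs through C3, N8 and S7, with a triple bond drawn between C3 and N8, a formal positive charge on N8 and a formal negative charge on S7. C3 also carries the difluoromethyl group. The right-hand molecule, `C[C:4](c1cccnc1)=[CH2:2]`, is an alkene. Its double bond joins the methylene end C2 to C4, and C4 also carries a methyl group and a pyridine ring.

The step drawn here, read from left to right, is a 1,3-dipolar cycloaddition of a nitrile sulfide to an alkene.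

The product, `C[C@:4]1(c2cccnc2)[S:7][N:8]=[C:3](C(F)F)[CH2:2]1`, contains a five-membered ring and carries no formal charges. The ring runs through C4, S7, N8, C3 and C2, in that order. The drawing pairs the ends of the two molecules in one way: the methylene end C2 goes to C3, and C4, with its methyl group and pyridine ring, goes to S7. Two bonds form, C3-C2 and S7-C4. C2-C4 drops to a single bond. C3-N8 is drawn as a triple bond on the left and as a double bond on the right. The sulfur-nitrogen bond is drawn on both sides.

Three questions are open. Where on the path does the transition state lie, and how high is it? Do the bonds change together or one after the other? What does the path look like beyond the transition state?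

Answers to these need a stated model. The level is B3LYP-D3(BJ)/def2-SVP in the gas phase and the energies are given in electronic energy, unless something else is named; a barrier is counted from the complex of the two partners. Bond orders are Wiberg bond orders in the IAO basis and charges are IAO charges.

The places to watch are the two gaps that the new bonds have to close, one between the methylene end and C3, the other between C4 and sulfur. 1% into the stretch of the path in which the bonds change, the electronic energy at B3LYP-D3(BJ)/def2-SVP in the gas phase stands at 3.8 kcal/mol above the complex of the two partners; C3-C2 is 2.59 Å long (bond order 0.07), S7-C4 is 3.37 Å long (0.04).

The next thing to locate is the top of the climb. The transition state lies at 20% of the stretch of the path in which the bonds change. Judged by how far the bond changes have come, the transition state is early. The calculation puts the height of this saddle point at a 6.3 kcal/mol barrier in electronic energy above the complex of the two partners at B3LYP-D3(BJ)/def2-SVP in the gas phase. Beside it stands a 10.5 kcal/mol barrier in electronic energy above the complex of the two partners at ωB97M-V/def2-TZVP//B3LYP-D3(BJ)/def2-SVP in the gas phase.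

Beyond the saddle point, the same two gaps are the ones to inspect again, at a place where the energy lies beneath that of the starting complex. 51% into the stretch of the path in which the bonds change, the electronic energy at B3LYP-D3(BJ)/def2-SVP in the gas phase stands at 10.0 kcal/mol below the complex of the two partners; C3-C2 is 1.58 Å long (bond order 0.89), S7-C4 is 2.95 Å long (0.42). At 51% of that stretch the path is not yet at its end: the energy there lies 32.0 kcal/mol above the minimum at the product end of the path. The full step has a reaction energy of -42.0 kcal/mol in electronic energy between the minima at the two ends of the path at B3LYP-D3(BJ)/def2-SVP in the gas phase.

How many stages does the path have? The path has a single stage. And do the two new bonds change together or one after the other? Along the path C3-C2 changes before S7-C4. Where does each of them reach the midpoint of its change? C3-C2 reaches half of its change at 29% of the stretch of the path in which the bonds change, and S7-C4 reaches half of its change at 54% of that stretch. On the same geometries the more reliable ωB97M-V/def2-TZVP gives this step a reaction energy of -52.2 kcal/mol.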